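The bonds to be made and broken can be read from the labels of `C/[N:3]=[N+:9](\C)[N-:5]C(=O)C(F)(F)F.COC(=O)C[C:6]#[CH:1]>>COC(=O)C[C:6]1=[CH:1][N:5](C(=O)C(F)(F)F)[N:9](C)[N:3]1C`. The step drawn here, read from left to right, is a 1,3-dipolar cycloaddition of an azimine to an alkyne. Two bonds form: N3-C6 and N5-C1. No bond breaks outright. Two others change their order: N3-N9 drops to a single bond, and C6-C1 drops to a double bond.

The azimine is `C/[N:3]=[N+:9](\C)[N-:5]C(=O)C(F)(F)F`, an open chain of three nitrogen atoms. N3 stands at one end of the chain, carries a methyl group and is drawn with a double bond to N9. N9 is the central nitrogen; it carries the second methyl group and the formal positive charge. N5 stands at the other end, with the formal negative charge and a trifluoroacetyl group attached through its carbonyl carbon. That group ends in a trifluoromethyl group.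

The alkyne is `COC(=O)C[C:6]#[CH:1]`. C1 is the end of the triple bond and carries one hydrogen. C6 is the inner alkyne carbon and carries a methylene group, which is attached to the carbonyl carbon of a methyl ester. As drawn, the two ends of the nitrogen chain meet the two ends of the triple bond: N3 goes to C6, the carbon with the methylene group, and N5 goes to C1, the carbon with the hydrogen. The ester, the trifluoroacetyl group and both methyl groups stay on their atoms.

The product, `COC(=O)C[C:6]1=[CH:1][N:5](C(=O)C(F)(F)F)[N:9](C)[N:3]1C`, holds a new five-membered ring built from the three nitrogens and the two alkyne carbons. C6 bears N3 and the methylene group, and C1 bears N5 and its hydrogen. N3, N9 and N5 are all drawn neutral, each with three single bonds.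

Both barriers count from the separated molecules, at B3LYP-D3(BJ)/def2-SVP, with geometries and harmonic frequencies of that level, as ideal gases at 298.15 K and 1 atm each; in this class two molecules meet at the saddle point. From electronic to Gibbs free energy a barrier adds three changes: zero-point energy, thermal enthalpy, and entropy times minus the temperature. 3.4 kcal/mol in electronic energy, 21.0 kcal/mol in free energy: a correction of +17.6 kcal/mol. The entropy term alone comes to +16.6 kcal/mol: at the saddle point two molecules move as one unit, and free motion has turned into vibration. Over 338 counted reactions of the class: a median of +13.7 kcal/mol, +12.1 kcal/mol to +14.7 kcal/mol for four in five; here it lies over that range. Among these reactions a correction of +13.7 kcal/mol brought the electronic barrier to the one in free energy, within a margin of 1.6 kcal/mol, in at least four cases in five. Here: 3.4 kcal/mol plus 13.7 kcal/mol makes 17.1 kcal/mol, against 21.0 kcal/mol computed: 3.9 kcal/mol apart, outside the margin. B3LYP-D3(BJ)/def2-SVP puts this step's electronic barrier too low: on the same geometries ωB97M-V/def2-TZVP gives 11.2 kcal/mol.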